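`[CH:8]#[N+:5][NH-:9].COC(=O)[CH:4]=[CH2:1]`

Student: What changes between the two sides of this step, atom by atom?

Tutor: Start with the groups at the reacting atoms: C4 carries the methyl ester group and one hydrogen, C1 is a methylene end, and C8 and N9 each carry one hydrogen. The reaction as drawn is `[CH:8]#[N+:5][NH-:9].COC(=O)[CH:4]=[CH2:1]>>COC(=O)[C@@H:4]1[NH:9][N:5]=[CH:8][CH2:1]1`. The step drawn here, read from left to right, is a 1,3-dipolar cycloaddition of a nitrile imine to an alkene. On the left, `[CH:8]#[N+:5][NH-:9]` is a chain of three atoms, with C8 triple-bonded to N5, a positive formal charge on N5 and a negative one on N9. Its partner `[CH2:1]=[CH:4]C(=O)OC` is the alkene, with C1 double-bonded to C4. On the right, `COC(=O)[C@H:4]1[CH2:1][CH:8]=[N:5][NH:9]1` is one neutral molecule with a five-membered ring of C1, C4, N9, N5 and C8. Two new bonds close that ring: C8-C1 and N9-C4. None of the drawn bonds breaks. C1-C4 drops to a single bond, and C8-N5 is drawn double on the product side. C4 is drawn as a stereocentre.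

All energies are electronic energies in the gas phase; by reaction energy is meant the difference between the separate, relaxed molecules of the two sides; the geometries come from B3LYP-D3(BJ)/def2-SVP and stay the same at both levels. The reaction energy of this step is -64.8 kcal/mol at M06-2X/def2-TZVP, -67.8 kcal/mol at ωB97M-V/def2-TZVP, a shift of -3.0 kcal/mol. In this class, with 323 steps counted, the median shift is -3.4 kcal/mol, with eight of ten between -4.1 kcal/mol and -2.9 kcal/mol; this step, one of those counted, lies inside that span. On a further step of the class, its reaction energy at M06-2X/def2-TZVP less 3.4 kcal/mol stands for the one at ωB97M-V/def2-TZVP; 0.7 kcal/mol is the margin, that span's farthest reach from its median; the margin tells how well the one level can stand in for the other in this class, not how accurate either is. Applied to this step, the rule turns -64.8 kcal/mol into -68.2 kcal/mol (less 3.4 kcal/mol); the calculation at ωB97M-V/def2-TZVP has -67.8 kcal/mol, 0.4 kcal/mol away, inside the margin.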